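Which bonds have to be made and broken in `COB(OC)[C:9]1=[CH:6][C@@H:7]2[C:1](C)=[CH:2][C@H:11]1[C:8](=O)[O:5]2>>COB(OC)[c:9]1[cH:11][cH:2][c:1](C)[cH:7][cH:6]1.O=[C:8]=[O:5]`?

The step drawn here, read from left to right, is a retro-Diels-Alder loss of carbon dioxide from the bicyclic adduct of a 2-pyrone and an alkyne.

Two bonds break, C11-C8 and C7-O5, and no atoms that start apart end up joined.

Where do those two bonds lie in the reactant? In `COB(OC)[C:9]1=[CH:6][C@H:7]2[O:5][C:8](=O)[C@@H:11]1[CH:2]=[C:1]2C`, C7 and C11 are bridgehead carbons joined by three bridges. One bridge is the pair C6 and C9, with the double bond C9-C6. One is the pair C1 and C2, with the double bond C2-C1. The third is the lactone bridge of O5 and C8, where C8 also carries the carbonyl oxygen.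

What sits at the atoms of the broken bonds and beside them? C7 carries one hydrogen, and C11 carries one hydrogen. C1, bonded to C7, carries a methyl group, and C9, bonded to C11, carries the dimethoxyboryl group.

What does each product take from the reactant? The six carbons C9, C11, C2, C1, C7 and C6 make up the ring of `COB(OC)[c:9]1[cH:11][cH:2][c:1](C)[cH:7][cH:6]1`, a benzene ring with its methyl and dimethoxyboryl groups para to each other. C11-C2, C11-C9, C1-C7 and C7-C6, drawn single in the reactant, gain double-bond character. C2-C1 and C9-C6, drawn double there, become bonds of the benzene ring. O5-C8 rises to a double bond, and C8 leaves with both its oxygens as `O=C=O`.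

A barrier is counted from the reactant at its lowest located minimum; the geometries are those optimised in the gas phase, and a solvent model enters by single-point energies on them; barriers are told in electronic energy, at B3LYP-D3(BJ)/def2-SVP. For this step the calculation gives a barrier of 16.8 kcal/mol in the gas phase and of 15.0 kcal/mol in a conductor-like polarizable continuum model of acetonitrile; the shift with the change of medium is -1.8 kcal/mol. Looking at all 367 counted steps of this class, a median shift of -1.0 kcal/mol is found, and a span of -1.8 kcal/mol to -0.2 kcal/mol for eight of ten; this step is one of the counted; it lies at the lower edge of that span. When a further step of the class is taken up, its barrier in the gas phase less 1.0 kcal/mol stands for the one in the conductor-like model of acetonitrile; the margin that goes with the estimate is 0.8 kcal/mol, the farthest that the span runs from its median; the margin speaks of the shift alone and leaves open whether the continuum model is right; at 0.8 kcal/mol the margin is over half of the median's 1.0 kcal/mol: the rule says which way the barrier shifts rather than how far. This step's barrier by the rule is 16.8 kcal/mol less 1.0 kcal/mol, which is 15.8 kcal/mol; computed in the conductor-like model of acetonitrile, the barrier is 15.0 kcal/mol; the gap, 0.8 kcal/mol, lies inside the margin; the barrier in the gas phase, left as it is, lies 1.8 kcal/mol from the value computed in the conductor-like model of acetonitrile.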